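Which groups sit at the reacting atoms? In the open chain of `C[C:9](C/[C:1](O)=[C:3](\C)N)=[O:8]>>C[C:9]12C[C:1]1(O)[C:3](C)(N)[O:8]2`, C1 bears a hydroxyl group, C3 bears an amino group and a methyl group, and a double bond joins these two carbons. C9 is a ketone carbon with a methyl group, doubly bonded to O8. A methylene group links C9 to C1.

A carbon-carbon bond forms, a carbon-oxygen bond forms, a carbon-carbon double bond becomes a single bond and a carbon-oxygen double bond becomes a single bond: this pattern the step shares with the other members of its class, steps that start from one molecule, all from a public data set, all recomputed alike. Membership goes by the changing bonds and by which of them share an atom, not by what else the molecule bears; the largest member has 9 non-hydrogen atoms.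

Which bonds change, and between which atoms? The two carbons that flank the methylene group become partners: C1-C9 forms. The ketone oxygen bonds to the other end of the carbon-carbon double bond: C3-O8 forms. C1-C3 drops to a single bond, and C9-O8 drops to a single bond. Both new bonds lie within the one molecule.

What is new in the product? `C[C:9]12C[C:1]1(O)[C:3](C)(N)[O:8]2` holds two rings that share the C1-C9 bond: one of three carbons, closed through the methylene group, and one of four atoms, made up of C1, C3, O8 and C9. C1 now bears its hydroxyl group and three carbon neighbours. C3 now carries an amino group, a methyl group and O8 on one carbon, and C9 carries O8, a methyl group and two ring carbons. O8 is now a ring oxygen between C3 and C9.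

Electronic energies in the gas phase, barriers from the minimum at the reactant end of the path; both levels on geometries from B3LYP-D3(BJ)/def2-SVP.

60.1 kcal/mol at M06-2X/def2-TZVP, 59.7 kcal/mol at ωB97M-V/def2-TZVP: this step's barrier moves by -0.4 kcal/mol between the two. The class's own record, 118 steps computed alike: a median move of -1.8 kcal/mol, eight of ten from -2.7 kcal/mol to -0.7 kcal/mol: this step lies over the upper end of that span. The rule to carry over to a next step of this class computed alike: barrier at M06-2X/def2-TZVP plus the class's median gives the barrier at ωB97M-V/def2-TZVP, within 1.1 kcal/mol for eight of ten or more of the steps counted. This step itself: 60.1 kcal/mol at M06-2X/def2-TZVP against 59.7 kcal/mol at ωB97M-V/def2-TZVP, 0.4 kcal/mol apart; with the median added 58.3 kcal/mol, 1.4 kcal/mol apart: outside the allowance; here the barrier at M06-2X/def2-TZVP taken as it is lies nearer than the sum. This step is one of the 118 steps counted.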